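Bonds to make and break, by atom label, in `C[C:5](C)(c1ccc(Cl)cc1)[c:7]1[n:9][o:4][c:2](=O)[o:1]1>>C[C:5](C)(c1ccc(Cl)cc1)[N:9]=[C:7]=[O:1].O=[C:2]=[O:4]`: C5-N9 forms, and C5-C7, N9-O4 and C2-O1 break. The step drawn here, read from left to right, is a loss of carbon dioxide from a dioxazolone to an isocyanate (the Lossen type).

The left side, `C[C:5](C)(c1ccc(Cl)cc1)[c:7]1[n:9][o:4][c:2](=O)[o:1]1`, is one molecule, the dioxazolone: a five-membered ring that runs C7, N9, O4, C2, O1 and back to C7. Two ring atoms are carbons, C7 and C2; the other three are N9 and the oxygens O4 and O1. C2 stands between the two ring oxygens and also carries a carbonyl oxygen outside the ring, an atom with no label. N9 stands between C7 and O4 and has no substituent. C7 stands between N9 and O1 and holds the ring's one carbon substituent, through C5. Besides C7, C5 bears two methyl groups and a para-chlorophenyl ring.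

The right side has two molecules. `C[C:5](C)(c1ccc(Cl)cc1)[N:9]=[C:7]=[O:1]` is the isocyanate, its atoms running C5, N9, C7, O1. `O=[C:2]=[O:4]` is carbon dioxide, with C2 between O4 and the unlabelled oxygen.

C5 passes from C7 to N9, its neighbour's neighbour in the sense that N9 is the ring atom next to C7. The ring comes apart between N9 and O4 and between C2 and O1, into one piece of N9, C7 and O1 and another of O4, C2 and the carbonyl oxygen. C7-O1 rises to a double bond, and O4-C2 rises to a double bond.

One set of geometries, optimised at B3LYP-D3(BJ)/def2-SVP, serves both levels; by reaction energy is meant the difference between the separate, relaxed molecules of the two sides; all energies are electronic energies in the gas phase. The reaction energy of this step is -46.1 kcal/mol at B3LYP/def2-SVP, -41.8 kcal/mol at B3LYP-D3(BJ)/def2-SVP: a shift of +4.3 kcal/mol. In this class, with 256 steps counted, the shift has its median at +3.5 kcal/mol; +3.2 kcal/mol to +4.2 kcal/mol holds eight of ten; this step, one of those counted, lies over that span. For a further step in this class, add 3.5 kcal/mol to its reaction energy at B3LYP/def2-SVP to estimate the one at B3LYP-D3(BJ)/def2-SVP, give or take 0.7 kcal/mol (how far the span above reaches from its median); it is the shift's spread that the margin measures: how near either level comes to the true value is another matter. This step by the rule: -46.1 kcal/mol plus 3.5 kcal/mol comes to -42.6 kcal/mol; the value computed at B3LYP-D3(BJ)/def2-SVP is -41.8 kcal/mol, 0.8 kcal/mol away, outside the margin.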